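Student: How high is the barrier for this rearrangement, and what does its transition state look like?

Tutor: Let us start where a forecaster started who saw only the drawn structures and no number. The forecaster thought of a thermal shift within a chain of six carbons. The chain is easy to trace in the reactant, `CC(=O)O/[CH:7]=[CH:4]/[CH2:9][CH2:8]/[CH:2]=[CH:3]/C`. It runs C7, C4, C9, C8, C2, C3. Going to the product, `CC(=O)O[C@H:7]([C@@H:3](C)[CH:2]=[CH2:8])[CH:4]=[CH2:9]`, the bond C8-C9 in the middle of the chain breaks. Between the two chain ends, C3-C7 forms. C2-C8 rises to a double bond and so does C9-C4. C3-C2 drops to a single bond, and so does C4-C7. The acetate oxygen stands on C7 and a methyl group on C3, so both substituents sit on the very carbons that become joined.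

From that placement the forecaster reasoned toward the geometry. It reasoned that the oxygen on C7 and the alkyl group on C3 would both stabilise allylic character at the chain ends. The saddle point should then look like two allyl fragments coupled to each other, and both partial bonds were expected to be stretched beyond those of the unsubstituted parent. The forecaster argued that the oxygen on C7 would resist full bond formation, so that C3-C7 should be somewhat longer than C8-C9.

On the energy, the forecaster expected the same stabilisation to take something off the parent's barrier. Against this, the forecaster argued that the reactant would lose its enol ester conjugation and its more substituted alkene on the way to two terminal vinyl groups. The step should then cost some energy overall, which the forecaster thought would keep the barrier from falling much.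

As for the position of the saddle point, the forecaster judged bond making and bond breaking to be close to balance, and it concluded that the transition state would be central.

Now to the calculation, beginning with the shape. The reacting atoms form a ring of six atoms at the transition state, in a chair. How do the changes spread over the path? In the computed path, along the path the bonds change in one stage.

Take the new bond next. The optimised saddle point has a C3-C7 distance of 2.11 Å at the transition state, on the way to a C3-C7 distance of 1.54 Å at the product end of the path. For this bond, the blind forecast of 2.12 Å for C3-C7 at the transition state is 0.01 Å longer than the calculated value and counts as a hit.

Then the bond in the middle of the chain. It starts from a C8-C9 distance of 1.56 Å at the reactant end of the path, and the saddle point shows a C8-C9 distance of 2.16 Å at the transition state. The forecast of 2.04 Å for C8-C9 is 0.12 Å shorter than the calculated value and counts as a hit. Set side by side, C8-C9 at the transition state, 2.16 Å, is longer than C3-C7, 2.11 Å.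

Lengths tell only part of how far a bond has come, and bond orders tell the rest. A word on definitions: bond orders are Wiberg bond orders in the IAO basis and charges are IAO charges. The two partial bonds appear as C3-C7 with a bond order of 0.45 at the transition state and C8-C9 with a bond order of 0.40. Inside the two three-carbon fragments one finds C2-C8 with a bond order of 1.50 and C9-C4 with a bond order of 1.50. Their neighbours are C3-C2 with a bond order of 1.39 and C4-C7 with a bond order of 1.36. Counted as progress, C3-C7 stands at 46% of its change in bond order, while C8-C9 stands at 59% of its change in bond order. Over both, on average the two forming and breaking bonds stand at 52% of their change in bond order. Where does that place the saddle point? The blind forecast that the transition state would be central holds: the transition state is central.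

That leaves your question about the height. One convention before any energy: unless something else is named, an energy here is an electronic energy at B3LYP-D3(BJ)/def2-SVP in the gas phase, and a barrier is counted from the minimum at the reactant end of the path. Between the two ends, the calculation finds a reaction energy in electronic energy between the minima at the two ends of the path at B3LYP-D3(BJ)/def2-SVP in the gas phase that comes to 3.2 kcal/mol. The surroundings can be checked with a continuum: going from the gas phase to the SMD (solvation model based on density) continuum model of toluene at B3LYP-D3(BJ)/def2-SVP, in electronic energy, moves the barrier, counted from the reactant at its lowest located minimum, by 0.1 kcal/mol, which counts as about the same. For a second solvent, going from the gas phase to the SMD (solvation model based on density) continuum model of acetonitrile at B3LYP-D3(BJ)/def2-SVP, in electronic energy, moves the barrier, counted from the reactant at its lowest located minimum, by 0.3 kcal/mol, which counts as about the same. Other functionals on the same geometries give a 37.3 kcal/mol barrier in electronic energy above the minimum at the reactant end of the path at M06-2X/def2-TZVP//B3LYP-D3(BJ)/def2-SVP in the gas phase and a 40.2 kcal/mol barrier in electronic energy above the minimum at the reactant end of the path at ωB97X-D/def2-TZVP//B3LYP-D3(BJ)/def2-SVP in the gas phase. The climb at the level of the geometry comes out as a 34.4 kcal/mol barrier in electronic energy above the minimum at the reactant end of the path at B3LYP-D3(BJ)/def2-SVP in the gas phase. On that height, the blind forecast of 33.0 kcal/mol for the barrier in electronic energy above the minimum at the reactant end of the path at B3LYP-D3(BJ)/def2-SVP in the gas phase lies 1.4 kcal/mol under the calculated value and counts as a hit.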